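Take the reaction as drawn: `CC(C)[C:8]1=[CH:2][CH2:10][S:4](=O)(=O)[CH2:9][CH:1]=[C:7]1C>>CC(C)/[C:8](=[C:7](\C)[CH:1]=[CH2:9])[CH:2]=[CH2:10].O=[S:4]=O`. The ring of the reactant has seven members. S4 carries two oxygen atoms and is bonded to two methylene carbons, C9 and C10. Next to those stand C1, double-bonded to C7, and C2, double-bonded to C8. C7 bears the methyl group and C8 the isopropyl group, and C7 and C8 are bonded to each other. Two bonds break: C9-S4 and C10-S4. C9-C1 rises to a double bond, C7-C8 rises to a double bond, and C2-C10 rises to a double bond. C1-C7 drops to a single bond, and C8-C2 drops to a single bond.

As drawn, from left to right, this step is a cheletropic loss of sulfur dioxide from a 2,7-dihydrothiepine 1,1-dioxide to a hexa-1,3,5-triene whose middle double bond is cis along the chain. In the triene that forms, the chain runs cis through the middle double bond, so the two other groups on that bond, one of them a methyl group, stand cis to each other; whether the bond is labelled E or Z depends only on the priority ranks of its groups.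

What has to be known before anyone quotes a barrier for this step? How high is it, in which kind of energy, and counted from where? Each of those questions needs a convention before it can have an answer. The level is ωB97M-V/def2-TZVP//B3LYP-D3(BJ)/def2-SVP in the gas phase and the energies are given in electronic energy, unless something else is named; a barrier is counted from the reactant at its lowest located minimum.

How high, then, is the saddle point in the bare electronic energy? The step faces a 41.4 kcal/mol barrier in electronic energy above the reactant at its lowest located minimum at ωB97M-V/def2-TZVP//B3LYP-D3(BJ)/def2-SVP in the gas phase.

What do the vibrations do to that figure? Going from electronic energy to electronic energy with zero-point energy at B3LYP-D3(BJ)/def2-SVP in the gas phase lowers the barrier, counted from the reactant at its lowest located minimum, by 3.1 kcal/mol. The step then stands at a 38.3 kcal/mol barrier in electronic energy with zero-point energy above the reactant at its lowest located minimum at ωB97M-V/def2-TZVP//B3LYP-D3(BJ)/def2-SVP in the gas phase. And as an enthalpy? Next comes a 39.1 kcal/mol barrier in enthalpy above the reactant at its lowest located minimum at ωB97M-V/def2-TZVP//B3LYP-D3(BJ)/def2-SVP in the gas phase.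

Is a free energy another number again? Going from electronic energy to free energy (harmonic, 1 atm) at B3LYP-D3(BJ)/def2-SVP in the gas phase lowers the barrier, counted from the reactant at its lowest located minimum, by 4.9 kcal/mol. That leaves a 36.5 kcal/mol barrier in free energy (harmonic, 1 atm) above the reactant at its lowest located minimum at ωB97M-V/def2-TZVP//B3LYP-D3(BJ)/def2-SVP in the gas phase. Does the treatment of the low modes matter? For that treatment the calculation reports a 37.0 kcal/mol barrier in free energy (low modes after Grimme, 1 atm) above the reactant at its lowest located minimum at ωB97M-V/def2-TZVP//B3LYP-D3(BJ)/def2-SVP in the gas phase.

Which standard state is meant? The standard state of a free energy is the reference to which every species is referred, a fixed pressure for a gas and a fixed concentration for a dissolved species. With the harmonic treatment, the step shows a 36.5 kcal/mol barrier in free energy (harmonic, 1 M) above the reactant at its lowest located minimum at ωB97M-V/def2-TZVP//B3LYP-D3(BJ)/def2-SVP in the gas phase. With the low modes after Grimme, it shows a 37.0 kcal/mol barrier in free energy (low modes after Grimme, 1 M) above the reactant at its lowest located minimum at ωB97M-V/def2-TZVP//B3LYP-D3(BJ)/def2-SVP in the gas phase.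

One question remains about the count itself: what does it give from the other starting point, the minimum at the reactant end of the path? The step there has a 39.7 kcal/mol barrier in electronic energy above the minimum at the reactant end of the path at ωB97M-V/def2-TZVP//B3LYP-D3(BJ)/def2-SVP in the gas phase.

Where does the step lead? It has a 25.7 kcal/mol reaction energy in electronic energy between the minima at the two ends of the path at ωB97M-V/def2-TZVP//B3LYP-D3(BJ)/def2-SVP in the gas phase. It also has a 14.9 kcal/mol reaction energy in electronic energy between the minima at the two ends of the path at B3LYP-D3(BJ)/def2-SVP in the gas phase.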